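A: The forecaster could see the structures, which bonds change, the level and the medium. It could see no number of the calculation.

B: Then show me what it saw.

A: `c1c(ccc(c1)N(C)c1nc2c([n:1]n1)cc(cc2)Cl)O[C@@H](C(=O)OC)C.c1cc(ccc1F)[CH2:9][Br:5]>>c1(ccc(cc1)F)[CH2:9][n+:1]1nc(N(C)c2ccc(cc2)O[C@@H](C(OC)=O)C)nc2c1cc(cc2)Cl.[Br-:5]`

B: Read that for me.

A: The substrate carries a fused ring system with a chlorine on its benzo ring, and N1 is a ring nitrogen bonded to another ring nitrogen. The other partner, the fluorobenzyl bromide, has its bromine on the methylene carbon C9. N1-C9 forms and C9-Br5 breaks. The product is a cation with a formal positive charge on N1, beside bromide.

A: The change drawn is a substitution of halide by the ring nitrogen of a pyridine-type heteroarene.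

B: What did the forecaster make of the barrier?

A: It reasoned that two neutral partners become a separated charge pair. It expected that separation to push the barrier up.

B: Anything pulling the other way?

A: The forecaster thought the benzylic carbon a good partner, and the ring beside it should ease the electron-poor carbon of the transition state. The forecaster thought N1 a poor nucleophile in its electron-deficient ring. The forecaster expected the amino group to donate into that ring and, mistakenly, to spread the growing positive charge, which it cannot do by resonance from its position meta to N1. The forecaster concluded that the charge separation would keep the barrier up despite this help.

B: And the two bonds at the saddle point?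

A: The forecaster reasoned that a weak nucleophile would need considerable departure of the bromide before it binds. The forecaster assumed the benzylic centre would tolerate this. It expected the carbon-bromine bond to be stretched clearly beyond its normal length. It expected N1-C9 to stay clearly longer than its final length.

B: How high is the barrier in the calculation?

A: Barriers count from the two partners' complex, as gas-phase free energy (low modes after Grimme, at 298 K and 1 atm), except where stated. OrbMol v2 (a neural network potential) provided both geometries and energies. The calculation arrives at a barrier of 34.1 kcal/mol. The blind forecast of 26.0 kcal/mol for the barrier was 8.1 kcal/mol too low. The path began from one starting conformer.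

B: What do the two bonds look like at the transition state?

A: Wiberg bond orders and charges were taken from GFN2-xTB. The saddle point shows an N1-C9 bond order of 0.50 in the transition structure and a C9-Br5 bond order of 0.25.

B: And in distances, for the bond that breaks?

A: The computed structures have a C9-Br5 length of 1.97 Å at the reactant end of the path and a C9-Br5 distance of 2.68 Å in the transition state. The guess of 2.50 Å for C9-Br5 lay 0.18 Å too short.

B: The bond that forms?

A: The product has an N1-C9 length of 1.50 Å at the product end of the path, and the saddle point has N1-C9 at 1.90 Å in the transition structure. The forecast of 2.05 Å for N1-C9 ended up 0.15 Å too long. The potential aims to copy ωB97M-V in def2-TZVPD.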